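Student: Which bonds change in this step, and what stands on each side of it?

Tutor: Take it from the drawing, which reads `CC(=O)O[C@H]1C[C@H:2]2[N:7]=[N:8][C@@H:6]1[CH:9]=[N:4]2>>CC(=O)O[C@H]1C[CH:2]=[N:4][CH:9]=[CH:6]1.[N:8]#[N:7]`. As drawn, from left to right, this step is a retro-Diels-Alder loss of dinitrogen from the bicyclic adduct of an azine and an alkene. Start with what sits at the reacting atoms. C6 carries one hydrogen and is bonded to the ring carbon that bears the acetoxy group; C2 carries one hydrogen and is bonded to the methylene carbon, the neighbour of that same acetoxy-bearing carbon. C6 and C2 are the two bridgeheads of the adduct, and three bridges of two atoms each run between them: N8 and N7, double-bonded to each other; C9 and N4, also double-bonded to each other; and the acetoxy-bearing carbon with the methylene carbon. The product side holds two molecules. One is dinitrogen, made of N7 and N8, with N8-N7 drawn as a triple bond where the adduct has a double bond. The other is a ring of six atoms with a single nitrogen, running from the acetoxy-bearing carbon through C6, C9, N4 and C2 to the methylene carbon. Two bonds break, C6-N8 and N7-C2, and no pair of atoms that was apart in the adduct ends up bonded. C6-C9 rises to a double bond, C2-N4 rises to a double bond, and N4-C9 drops to a single bond.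

Each reaction energy is taken between the separate, relaxed molecules of the two sides; the comparison is of electronic energies in the gas phase; the geometries come from B3LYP-D3(BJ)/def2-SVP and stay the same at both levels. For this step the calculation gives a reaction energy of -31.5 kcal/mol at B3LYP-D3(BJ)/def2-SVP and of -37.3 kcal/mol at B3LYP-D3(BJ)/def2-TZVP; that is a shift of -5.8 kcal/mol. Among the 538 steps counted for this class, the same change of level shifts the reaction energy by -5.9 kcal/mol in the median, by -6.4 kcal/mol to -5.3 kcal/mol in eight of ten; among those counted, this step lies inside that span. Given a further step of the class, take 5.9 kcal/mol off the value at B3LYP-D3(BJ)/def2-SVP, and the result estimates that step's reaction energy at B3LYP-D3(BJ)/def2-TZVP, usually to within 0.6 kcal/mol, that span's farthest reach from its median; what the margin covers is the shift's spread among the counted steps, not the error of either level. Worked on this step, -31.5 kcal/mol less 5.9 kcal/mol makes -37.4 kcal/mol; the value computed at B3LYP-D3(BJ)/def2-TZVP is -37.3 kcal/mol, 0.1 kcal/mol away, inside the margin.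

How often such an estimate holds was counted on some computed cases of the class; for further cases it may hold less often.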